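Which groups sit on or next to the reacting atoms? The reaction as drawn is `N#CC[n:5]1[n:9][c:1](-c2ccccc2)[o:7][c:2]1=O>>N#CC[N-:5][N+:9]#[C:1]c1ccccc1.O=[C:2]=[O:7]`. N5 carries a methylene group, and that methylene carries a cyano group. C1 carries a phenyl group. C2 carries a carbonyl oxygen outside the ring.

The step drawn here, read from left to right, is a loss of carbon dioxide from a 1,3,4-oxadiazol-2(3H)-one to a nitrile imine.

What is the reactant made of? The reactant `N#CC[n:5]1[n:9][c:1](-c2ccccc2)[o:7][c:2]1=O` is built on a five-membered ring of two nitrogens, two carbons and one oxygen. The two nitrogens are neighbours, and the oxygen stands between the two carbons. Going round the ring from N5, the atoms run N9, C1, O7, C2 and back to N5. Written with localised bonds, C1 and N9 share a double bond, and C2 shares one with its outer oxygen.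

Which bonds are lost? Two bonds break: C1-O7 and N5-C2. Both are ring bonds. O7 and C2 stay bonded to each other and leave as a unit with the outer oxygen. N5 and N9 remain joined, by a single bond as drawn on both sides of the arrow.

What is new in the products? In `N#CC[N-:5][N+:9]#[C:1]c1ccccc1` the ring is gone: C1-N9 rises to a triple bond, N9 bears a formal positive charge, and N5, left with its methylene and N9, bears a formal negative charge. In `O=[C:2]=[O:7]` C2-O7 rises to a double bond, beside the double bond that C2 already had to the outer oxygen.

Geometries from B3LYP-D3(BJ)/def2-SVP; on them electronic energies in the gas phase, barriers from the reactant at its lowest located minimum. This step's barrier reads 51.8 kcal/mol at B3LYP-D3(BJ)/def2-SVP and 48.1 kcal/mol at B3LYP-D3(BJ)/def2-TZVP, a move by -3.7 kcal/mol. That move has a median of -2.7 kcal/mol in its class (82 steps computed alike) and runs from -3.3 kcal/mol to -2.5 kcal/mol in eight of ten: this step lies under the lower end of that span. What to allow for on a next step of this class computed alike: 0.6 kcal/mol around the barrier at B3LYP-D3(BJ)/def2-SVP with the class's median added, as in eight of ten or more of these steps. For this step the sum is 49.1 kcal/mol and the barrier at B3LYP-D3(BJ)/def2-TZVP 48.1 kcal/mol: 1.0 kcal/mol apart, outside the allowance; taken as it is, the barrier at B3LYP-D3(BJ)/def2-SVP misses that at B3LYP-D3(BJ)/def2-TZVP by 3.7 kcal/mol; this step is itself among the 82 steps counted. With the geometries unchanged, a better level, ωB97M-V/def2-TZVP, gives this step a barrier of 56.8 kcal/mol.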